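`CC(C)Oc1ccc[c:2]([O:6][C:5](C)=[S:1])c1>>CC(C)Oc1ccc[c:2]([S:1][C:5](C)=[O:6])c1`

`CC(C)(C)c1ccc[c:2]([O:6][C:5](C)=[S:1])c1>>CC(C)(C)c1ccc[c:2]([S:1][C:5](C)=[O:6])c1`

One class holds both reactions shown: taken from left to right as drawn, either one is a 1,3 shift of an aryl group from oxygen to sulfur in O-aryl thiono compounds.

Both reactions share the same working end: a benzene ring whose carbon C2 carries O6, with O6 joined to C5, and C5 carrying a methyl group and a double bond to S1. On the left-hand side of each reaction, the aryl group sits on oxygen and sulfur is the end atom. On the right-hand side, the aryl group sits on sulfur and oxygen is the end atom. The bond changes are the same for both members: C2-S1 is a new bond, C2-O6 is lost, O6-C5 rises to a double bond and C5-S1 drops to a single bond. The one change from member to member is the group on the ring. The isopropoxy member has an isopropoxy group, attached to the ring through its oxygen; the tert-butyl member has a tert-butyl group, attached through its central carbon. On each side of both reactions, this group stands further off from the reacting atoms: a single ring carbon lies between its point of attachment and C2.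

What is compared throughout is the reaction energy at B3LYP-D3(BJ)/def2-SVP in the gas phase; both reaction energies are defined alike: the difference between the reactant and the product, each at its lowest located minimum, with the left-hand side subtracted; two reaction energies within 1.0 kcal/mol of each other are too close to call; otherwise the more negative one is named as the lower; the structures of reactants and products were optimised once, at B3LYP-D3(BJ)/def2-SVP, and their harmonic frequencies come from that level too; in the zero-point-corrected energy each molecule's electronic energy is raised by the zero-point energy of its harmonic vibrations.

In electronic energy the reaction energy of the isopropoxy member is -12.1 kcal/mol and that of the tert-butyl member -11.0 kcal/mol; the isopropoxy member's reaction energy is the lower of the two, by 1.1 kcal/mol.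

For the reaction energy in the zero-point-corrected energy the calculation returns -12.6 kcal/mol for the isopropoxy member and -11.6 kcal/mol for the tert-butyl member; neither is named as the lower, since 1.0 kcal/mol is too close to call.

On paper, the tert-butyl member's reaction forwards and the isopropoxy member's backwards add up to an exchange, whose energy is the tert-butyl member's reaction energy less the isopropoxy member's.

Between electronic energy and the zero-point-corrected energy the shifts in reaction energy are -0.5 kcal/mol for the isopropoxy member, -0.6 kcal/mol for the tert-butyl member: the difference goes from +1.1 kcal/mol to +1.0 kcal/mol, a change of 0.1 kcal/mol.

Within the class (160 counted pairs from 145 reactions), this change of the kind of energy shifts a reaction energy by 0.6 kcal/mol and the difference within a pair by 0.1 kcal/mol, median sizes; in eight pairs out of ten the difference changes by at most 0.1 kcal/mol; for the 60 pairs that can be ranked in electronic energy, the ranking in the zero-point-corrected energy is the same in 57, reversed in none and too close to call in 3; this pair is one of the pairs counted for the class.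

In the case of one more pair from this class, estimate the difference in the zero-point-corrected energy by the one in electronic energy; eight times out of ten the two lie within 0.1 kcal/mol; the lower member stays the lower in 57 of 60 pairs that can be ranked; single reaction energies are shifted at least twice as much, 0.6 kcal/mol against 0.1 kcal/mol in the median; the 0.1 kcal/mol reflects how the differences scatter, not how accurate the harmonic treatment is.

The rule, applied to this pair, misses by 0.1 kcal/mol, within the 0.1 kcal/mol allowed; and a ranking is possible in electronic energy (the isopropoxy member lower) but not in the zero-point-corrected energy.

How often such an estimate holds was counted on some computed cases of the class; for further cases it may hold less often.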